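Which way round do these two molecules join, and how high is the barrier each way?

Let us start with the drawing, before any energy. One molecule is `C[C:2]#[N+:3][CH2-:6]`. Its reacting part is a chain of three atoms: C2 carries a methyl group and a triple bond to N3, N3 has a formal positive charge, and C6 is a methylene end with a formal negative charge. The other molecule is `C/[CH:1]=[CH:8]/[N+](=O)[O-]`. Its double bond joins C1 and C8. C1 carries a methyl group and one hydrogen, and C8 carries the nitro group and one hydrogen.

The chain has two ends that can take a new bond, C2 and C6, and the double bond offers two carbons, C1 and C8. Each end must find one of these carbons, and two pairings exist. Either way the product is a five-membered ring with one nitrogen in it.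

The path called nitro-bearing carbon at unsubstituted carbon is drawn as `C[C:2]#[N+:3][CH2-:6].C/[CH:1]=[CH:8]/[N+](=O)[O-]>>C[C:2]1=[N:3][CH2:6][C@H:8]([N+](=O)[O-])[C@H:1]1C`. Here C2-C1 forms and C6-C8 forms, giving `C[C:2]1=[N:3][CH2:6][C@H:8]([N+](=O)[O-])[C@H:1]1C`, with the nitro group on the ring carbon beside the methylene C6 and the methyl group on the ring carbon beside C2. The path called nitro-bearing carbon at substituted carbon is drawn as `C[C:2]#[N+:3][CH2-:6].C/[CH:1]=[CH:8]/[N+](=O)[O-]>>C[C:2]1=[N:3][CH2:6][C@@H:1](C)[C@@H:8]1[N+](=O)[O-]`. Here C2-C8 forms and C6-C1 forms, giving `C[C:2]1=[N:3][CH2:6][C@@H:1](C)[C@@H:8]1[N+](=O)[O-]`, with the nitro group on the ring carbon beside C2 and the methyl group on the ring carbon beside C6. On both paths C1-C8 drops to a single bond and C2-N3 drops to a double bond.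

What would one expect from these structures alone? The forecaster reasoned that the nitro group would leave C1 as the electrophilic carbon of the double bond. It reasoned that C2 would be the more nucleophilic end of the chain. The forecaster thought that the filled orbital of the chain would have its large lobe on C2 and that the methyl group there would add to this. The forecaster argued that the other pairing would mismatch the orbitals at both ends. The forecaster expected that the nitro-bearing carbon at unsubstituted carbon path would have the lower barrier.

Unless something else is named, an energy here is an electronic energy at ωB97M-V/def2-TZVP on geometries from B3LYP-D3(BJ)/def2-SVP in the gas phase and a barrier is counted from the separated molecules. On the two barriers, the blind forecast that the nitro-bearing carbon at unsubstituted carbon path would have the lower barrier does not hold: the barrier in electronic energy above the separated molecules at ωB97M-V/def2-TZVP//B3LYP-D3(BJ)/def2-SVP in the gas phase on the nitro-bearing carbon at unsubstituted carbon path, -1.6 kcal/mol, and that on the nitro-bearing carbon at substituted carbon path, -0.7 kcal/mol, are about the same.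

Put side by side, the barrier in electronic energy above the separated molecules at ωB97M-V/def2-TZVP//B3LYP-D3(BJ)/def2-SVP in the gas phase of the nitro-bearing carbon at substituted carbon path and that of the nitro-bearing carbon at unsubstituted carbon path lie 0.9 kcal/mol apart, which counts as about the same. The nitro-bearing carbon at unsubstituted carbon path and the nitro-bearing carbon at substituted carbon path lie too close to name a winner.

Next come the transition states. The bond orders are of Wiberg's kind, in the IAO basis, at B3LYP-D3(BJ)/def2-SVP. With that measure in hand, ask how far each new bond has come. Take the path that joins C2 to C1 and C6 to C8: C2-C1 has made 24% of its change in bond order at the transition state of the nitro-bearing carbon at unsubstituted carbon path, and C6-C8 has made 11% of its change in bond order. Then take the path that joins C2 to C8 and C6 to C1: C2-C8 has made 12% of its change in bond order at the transition state of the nitro-bearing carbon at substituted carbon path, and C6-C1 has made 24% of its change in bond order.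

As for where these saddle points stand on the way from the molecules to the ring, the transition state is early in both paths. Now the two paths side by side: the mean share of their change in bond order that the two forming bonds have made at the transition state of the nitro-bearing carbon at unsubstituted carbon path, 17%, and that at the transition state of the nitro-bearing carbon at substituted carbon path, 18%, are about the same. Synchronicity is a separate question, and here the synchronicity at the transition state of the nitro-bearing carbon at substituted carbon path, 0.67, is larger than that at the transition state of the nitro-bearing carbon at unsubstituted carbon path, 0.61.

Beyond the saddle points lie the two ring products, and the reaction energy in electronic energy between the separate, relaxed molecules of the two sides at ωB97M-V/def2-TZVP//B3LYP-D3(BJ)/def2-SVP in the gas phase on the nitro-bearing carbon at unsubstituted carbon path, -78.4 kcal/mol, and that on the nitro-bearing carbon at substituted carbon path, -77.5 kcal/mol, are about the same. The closing comparison returns to the two barriers: the barrier in electronic energy above the separated molecules at B3LYP-D3(BJ)/def2-SVP in the gas phase on the nitro-bearing carbon at unsubstituted carbon path, -5.1 kcal/mol, and that on the nitro-bearing carbon at substituted carbon path, -4.6 kcal/mol, are about the same.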